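`C=[C:5]([C:7](C)=O)/[CH:6]=[N:3]/N`

Begin with the ring of the reacting atoms at the saddle point: four atoms, C5, C6, C7 and N3. The step as drawn is `C=[C:5]([C:7](C)=O)/[CH:6]=[N:3]/N>>C=[C:5]1[N:3](N)[CH:6]1[C:7](C)=O`. What changes in this step is this: a carbon-carbon bond forms, a carbon-nitrogen bond forms, a carbon-carbon bond breaks and a carbon-nitrogen double bond becomes a single bond; the class of this step holds steps that start from one molecule, taken from a public data set and computed anew, that share one pattern of such changes with it. In the steps of one class the same bonds change and the same ones share an atom; the members have at most 10 non-hydrogen atoms.

What do you see in the reactant? An open chain. C5 has three neighbours: the methylene carbon, joined by a double bond; C7, the carbonyl carbon of the acetyl group; and C6. C6 carries one hydrogen and is doubly bonded to N3. N3 bears an amino group, the second nitrogen of the molecule. C7 carries the methyl group and the carbonyl oxygen.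

Which bonds change? C7-C5 breaks and C7-C6 forms. C5-N3 forms, between two atoms that share C6 as a neighbour in the reactant. C6-N3 drops to a single bond.

And what is new in the product? A three-membered ring of C5, C6 and N3. In it C5 bears the methylene end, C6 bears the acetyl group and its hydrogen, and N3 bears the amino group.

The two barriers told here count from the minimum at the reactant end of the path; in this class one molecule passes through the saddle point; all at B3LYP-D3(BJ)/def2-SVP in the gas phase, the geometries and harmonic frequencies too. No vibration is ever at rest; what all of them keep at absolute zero is the zero-point energy, and its change enters the barrier. In electronic energy the barrier is 95.1 kcal/mol, with zero-point energy 92.0 kcal/mol: this step's correction comes to -3.1 kcal/mol. In the 99 steps counted for this class the median correction is -2.4 kcal/mol, four in five from -3.3 kcal/mol to -1.5 kcal/mol; this step's correction lies inside that range. On a further step of the class take 2.4 kcal/mol off the electronic barrier and keep a margin of 0.9 kcal/mol: that held in at least four of five counted steps. 95.1 kcal/mol less 2.4 kcal/mol leaves 92.7 kcal/mol; computed: 92.0 kcal/mol; the gap, 0.7 kcal/mol, lies inside the margin.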